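`C=CC[N+:2](=[CH2:7])[O-:6].C[C:1]([N+](=O)[O-])=[CH2:8]`

The drawing puts an allyl group on N2, whose other two neighbours are O6 and the methylene carbon C7, and a methyl group and a nitro group on C1, whose double-bond partner C8 is a methylene end: `C=CC[N+:2](=[CH2:7])[O-:6].C[C:1]([N+](=O)[O-])=[CH2:8]>>C=CC[N:2]1[CH2:7][CH2:8][C@:1](C)([N+](=O)[O-])[O:6]1`. The step drawn here, read from left to right, is a 1,3-dipolar cycloaddition of a nitrone to an alkene.

Two molecules stand on the left. The nitrone `C=CC[N+:2](=[CH2:7])[O-:6]` is built on the chain C7, N2, O6, with a double bond between C7 and N2, a formal positive charge on N2 and a formal negative charge on O6. The alkene `[CH2:8]=[C:1](C)[N+](=O)[O-]` has its double bond between C1 and C8. One molecule stands on the right: `C=CC[N:2]1[CH2:7][CH2:8][C@:1](C)([N+](=O)[O-])[O:6]1`, a saturated five-membered ring that runs N2, C7, C8, C1, O6 and closes back to N2. Two bonds are new on this side: C7-C8 links the two methylene ends, and O6-C1 links the nitrone oxygen to the carbon with the methyl and nitro groups. C7-N2 drops to a single bond, and C8-C1 drops to a single bond. The formal charges on N2 and O6 are absent from the product. C1 there carries four different groups, the methyl group, the nitro group, O6 and C8, and the drawing gives it a defined configuration.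

By reaction energy is meant the difference between the separate, relaxed molecules of the two sides; the energies are electronic, in the gas phase; the geometries come from B3LYP-D3(BJ)/def2-SVP and stay the same at both levels. The reaction energy of this step is -39.4 kcal/mol at M06-2X/def2-TZVP, -40.9 kcal/mol at ωB97M-V/def2-TZVP: the reaction energy shifts by -1.5 kcal/mol. Over 482 counted steps of this class, the median shift is -1.6 kcal/mol and eight of ten fall between -2.5 kcal/mol and -0.8 kcal/mol; this step is among those counted and lies inside that span. As to a further step of the class, take 1.6 kcal/mol off the value at M06-2X/def2-TZVP, and the result estimates its reaction energy at ωB97M-V/def2-TZVP, usually to within 0.9 kcal/mol (how far the span above reaches from its median); it is the shift's spread that the margin measures: how near either level comes to the true value is another matter. For this step the rule yields -39.4 kcal/mol less 1.6 kcal/mol, that is -41.0 kcal/mol, against -40.9 kcal/mol at ωB97M-V/def2-TZVP, a gap of 0.1 kcal/mol, inside the margin.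

How often such an estimate holds was counted on some computed cases of the class; for further cases it may hold less often.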